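`CC[N+:9](=[CH2:6])[O-:5].FC(F)(F)[N:1]=[CH2:8]`

The bonds of this step change within a ring of five reacting atoms at the saddle point, of endo shape, and that ring runs C6, N9, O5, C8, N1 and back to C6: `CC[N+:9](=[CH2:6])[O-:5].FC(F)(F)[N:1]=[CH2:8]>>CC[N:9]1[CH2:6][N:1](C(F)(F)F)[CH2:8][O:5]1`. The step drawn here, read from left to right, is a 1,3-dipolar cycloaddition of a nitrone to an imine. The nitrone is `CC[N+:9](=[CH2:6])[O-:5]`. Its reacting chain has three atoms: the methylene carbon C6, the nitrogen N9 and the oxygen O5. C6 is double-bonded to N9, and N9 is single-bonded to O5. As drawn, N9 carries the formal positive charge and O5 the formal negative charge. N9 also carries an ethyl group, joined through that group's methylene carbon, and this is the one substituent of the chain other than hydrogen: C6 bears two hydrogens, and O5 bears nothing further. The imine is `FC(F)(F)[N:1]=[CH2:8]`. Its reacting part has two atoms, N1 and C8, joined by a double bond. N1 carries a trifluoromethyl group, with its three fluorine atoms on the carbon next to N1. C8 is a methylene end with two hydrogens.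

Two bonds form between the molecules. C6-N1 forms, joining the methylene end of the nitrone to the nitrogen of the imine. O5-C8 forms, joining the oxygen of the nitrone to the methylene end of the imine. Within the molecules, C6-N9 drops to a single bond, and N1-C8 drops to a single bond. N9-O5 is drawn as a single bond on both sides of the arrow, and the product shows no formal charge on N9 or O5. No atom is lost, and no connection drawn in the reactants is severed: one molecule holds every atom of both reactants. The product is `CC[N:9]1[CH2:6][N:1](C(F)(F)F)[CH2:8][O:5]1`, a saturated ring of five atoms with one oxygen and two nitrogens. In it, O5 is bonded to N9 and C8, and N1 is bonded to both C6 and C8. N9 still bears the ethyl group, and N1 still bears the trifluoromethyl group.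

At B3LYP-D3(BJ)/def2-SVP in the gas phase: electronic energies, counted from the complex of the two partners; a bond's progress is the share made of its change in Wiberg bond order between the path's two ends. This step's barrier is 9.9 kcal/mol and its reaction energy -17.3 kcal/mol. The saddle point in numbers: C6-N1 2.09 Å (bond order 0.36) and O5-C8 1.84 Å (bond order 0.52). There the two forming bonds have come 43% of their way on the mean; in its class, 39 steps computed alike, the median is 44% and eight of ten lie between 39% and 47%: this step lies inside that span. These steps split at their median reaction energy, -12.6 kcal/mol: the more downhill half has its saddle points at a median of 43%, the other half at 46%: in this class the bonds have come less far at the saddle points of the more downhill steps; this step is of the more downhill half. Three classes computed alike, in the order of their median reaction energies, each with that median and with the median of how far the bonds have come at its saddle points: 57 steps of the kind a 1,3-dipolar cycloaddition of an azomethine imine to an alkyne: -58.7 kcal/mol, 24%; this step's own class, 39 steps: -12.6 kcal/mol, 44%; 294 steps of the kind a loss of carbon monoxide from a furan-2,3-dione to an alpha-oxoketene: +19.0 kcal/mol, 68%. Eight of ten or more of the steps of this step's class keep within 5 points of its median; allow for as much on a next step of the class; less far the more downhill that next step is.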